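Which bonds have to be made and which have to be broken in `C[O:6][C:4]CF.C[SiH:7](C)C>>C[O:6][C@H:4](CF)[Si:7](C)(C)C`?

Two bonds have to be made and one has to be broken: C4-Si7 forms, C4-H7 forms and Si7-H7 breaks. As drawn, from left to right, this step is an insertion of a singlet carbene into the Si-H bond of a hydrosilane.

Take the left side of the arrow, where two separate molecules stand. The carbene is `C[O:6][C:4]CF`, and its reacting atom is C4, a carbon with two bonds and no hydrogen on it. A methoxy group is attached to C4 through O6, and a fluoromethyl group is attached to C4 as well. The hydrosilane is `C[SiH:7](C)C`, trimethylsilane, in which the silicon atom Si7 carries H7 and three methyl groups.

The right side of the arrow holds one molecule, `C[O:6][C@H:4](CF)[Si:7](C)(C)C`. In it C4 has four bonds, to four different groups: the methoxy group, the fluoromethyl group, the trimethylsilyl group through Si7, and the former H7. Si7 has four bonds on both sides, with C4 in the place of H7. C4 is a stereocentre in the product, drawn as one of its two mirror-image forms.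

The class is one in which two molecules become one; for both reaction energies the reactant side's energy is taken off the product side's: a difference between the separate, relaxed molecules of the two sides; a single level serves throughout, B3LYP-D3(BJ)/def2-SVP in the gas phase, for geometries and harmonic frequencies too; free energies are for ideal gases at 298.15 K, each species at 1 atm. The electronic reaction energy of this step, -75.7 kcal/mol, becomes -59.8 kcal/mol in free energy: the correction amounts to +15.9 kcal/mol. The entropy term alone comes to +11.4 kcal/mol: the product is one molecule where two moved and turned freely, and that motion is now vibration; beside the entropy term stands +4.5 kcal/mol of zero-point energy and thermal enthalpy. Over 22,021 computed steps of every class in which two molecules become one (up to 28 non-hydrogen atoms), the middle one of the corrections is +18.1 kcal/mol; four in five stay between +16.1 kcal/mol and +19.7 kcal/mol; for a step whose class is not counted, that gives: electronic reaction energy plus 18.1 kcal/mol, margin 2.0 kcal/mol. That count is mostly of cycloadditions, though, and a whole class of any kind can lie outside its margin, often at about 15 kcal/mol. For the 39 steps counted in this class alone the correction has a median of +16.8 kcal/mol and spans +15.1 kcal/mol to +18.3 kcal/mol in four cases of five; this step lies inside that range. The finer rule puts the reaction energy in free energy of a further step of the class at its electronic reaction energy plus 16.8 kcal/mol, margin 1.7 kcal/mol, that range's farthest reach from its median; both margins are on the correction between the two kinds of energy, neither on the level's own error. The coarser rule, worked on this step, gives -57.6 kcal/mol where the calculation has -59.8 kcal/mol: 2.2 kcal/mol apart, outside the coarser rule's margin of 2.0 kcal/mol. With the class's median instead, -75.7 kcal/mol plus 16.8 kcal/mol makes -58.9 kcal/mol, 0.9 kcal/mol away from the computed -59.8 kcal/mol, inside the class's margin of 1.7 kcal/mol; of the two the class's rule lands nearer.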